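A: Start from the drawing: `C[Si](C)(C)O[CH2:6][CH2:4][S@@:5](C)=[O:1]>>C[S:5][OH:1].C[Si](C)(C)O[CH:6]=[CH2:4]`. The forecaster thought that O1 would reach across to H6 on C6 as C4-S5 stretched and broke. As drawn, from left to right, this step is a sulfoxide syn elimination.

B: Read the atoms off for me. What sits where?

A: S5 carries O1 and a methyl group, C4 joins S5 to C6, and C6 carries H6 and the trimethylsiloxy oxygen. H6-C6 and C4-S5 break, H6-O1 forms, S5-O1 drops to a single bond, and C6-C4 rises to a double bond.

B: What should the siloxy oxygen do to the height of the climb?

A: The forecaster reasoned that its lone pairs would stabilise the new double bond and that this would pull the product side down. The barrier should then lie under that of an unsubstituted ethyl sulfoxide. The forecaster argued that the hydrogen would pass between carbon and oxygen at a bent angle, and that this would keep the barrier from being small. The forecaster guessed one figure from those two pulls.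

B: And the hydrogen itself, on its way over?

A: The forecaster pictured H6 roughly midway between C6 and O1. It expected H6-C6 to be stretched well past a normal length and H6-O1 to be still long.

B: And the saddle point as a whole?

A: The forecaster inferred a central transition state because the bonds in the ring should all be partly made and partly broken to comparable degrees.

B: Then to the calculation. How high is the climb?

A: The level is ωB97M-V/def2-TZVP//B3LYP-D3(BJ)/def2-SVP in the gas phase and the energies are given in electronic energy, unless something else is named; a barrier is counted from the minimum at the reactant end of the path. For this step the calculation gives a 40.1 kcal/mol barrier in electronic energy above the minimum at the reactant end of the path at ωB97M-V/def2-TZVP//B3LYP-D3(BJ)/def2-SVP in the gas phase. The blind forecast of 27.0 kcal/mol for the barrier in electronic energy above the minimum at the reactant end of the path at ωB97M-V/def2-TZVP//B3LYP-D3(BJ)/def2-SVP in the gas phase was 13.1 kcal/mol too low.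

B: And between the two ends of the path?

A: Reactant and products are separated by a 9.9 kcal/mol reaction energy in electronic energy between the minima at the two ends of the path at ωB97M-V/def2-TZVP//B3LYP-D3(BJ)/def2-SVP in the gas phase.

B: Now the geometry. How does H6-C6 look?

A: The optimised structures have an H6-C6 distance of 1.10 Å at the reactant end of the path and an H6-C6 distance of 1.32 Å at the transition state. The forecast of 1.38 Å for H6-C6 was 0.06 Å too long, which counts as a hit.

B: And H6-O1?

A: That bond shows an H6-O1 distance of 0.98 Å at the product end of the path and an H6-O1 distance of 1.30 Å at the transition state. The forecast of 1.27 Å for H6-O1 was 0.03 Å too short, which counts as a hit.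

B: What of C4-S5?

A: Its two ends of the story are a C4-S5 distance of 1.85 Å at the reactant end of the path and a C4-S5 distance of 2.46 Å at the transition state. The saddle point itself has a single imaginary frequency of 1064i cm-1.

B: Which bonds carry that motion?

A: H6-O1 makes up 52% of the stretching of the three forming and breaking bonds in the imaginary mode. H6-C6 makes up 47% of the stretching of the three forming and breaking bonds in the imaginary mode. C4-S5 makes up 1% of the stretching of the three forming and breaking bonds in the imaginary mode.

B: What about the charges on the reacting atoms?

A: The charges are IAO charges and the bond orders are of Wiberg's kind, in the IAO basis, at B3LYP-D3(BJ)/def2-SVP. S5 carries 1.04 e on S5 at the reactant end of the path and 0.62 e on S5 at the transition state. O1 carries -0.89 e on O1 at the reactant end of the path and -0.70 e on O1 at the transition state.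

B: How far have the bonds come at the saddle point?

A: The structure there carries a bond order of 0.39 for H6-O1, a bond order of 0.48 for H6-C6 and a bond order of 0.39 for C4-S5. The carbon pair C6-C4 stands at a bond order of 1.35 for C6-C4. For the hydrogen, H6-O1 stands at 48% of its change in bond order, and H6-C6 stands at 49% of its change in bond order. At the sulfur end, C4-S5 stands at 54% of its change in bond order. Over the whole step, on average the three forming and breaking bonds stand at 50% of their change in bond order. The calculation also has a synchronicity of 0.96 at the transition state. H6-C6 and H6-O1 are about equally far along at the transition state. Along the path the bonds change in one stage. The blind forecast that the transition state would be central holds: this is a central transition state.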